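Start with what the drawing settles: `CC(C)(C)c1cc[c:3](=[O:6])[nH:8]c1.[OH2:1]>>CC(C)(C)c1cc[c:3]([OH:6])[n:8]c1.[OH2:1]`. In the six-membered ring, C3 and N8 are neighbours. C3 carries O6 by a double bond, N8 carries H8, and a tert-butyl group stands on a ring carbon bonded to neither of them. The partner is one water molecule, with O1 and H1 as its reacting atoms. Reading across the arrow, H8-N8 and O1-H1 break, while H8-O1 and O6-H1 form, and C3-O6 drops to a single bond. H1 ends on O6 and H8 ends on O1, so the hydrogen now on O6 is a different one from the hydrogen that left N8. The relay comes out as water again. As drawn, from left to right, this step is a tautomerisation by a 1,3-proton shift over one relay molecule.

How high is the pass on this route? Put that way, the question is still too loose. One saddle point can carry several correct numbers, so a sceptic asks for the conditions behind any figure. Which kind of energy is meant? Counted from what zero? With which functional, and in what surrounding medium?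

Those conditions have to be fixed before a figure means anything: energies are given in electronic energy at ωB97M-V/def2-TZVP//B3LYP-D3(BJ)/ma-def2-SVP (with p functions on hydrogen) in a conductor-like polarizable continuum model of water, unless something else is named, and a barrier is counted from the separated molecules; the geometries were optimised in that medium too. On those terms, the step faces a barrier above the separated molecules, in electronic energy at ωB97M-V/def2-TZVP//B3LYP-D3(BJ)/ma-def2-SVP (with p functions on hydrogen) in a conductor-like polarizable continuum model of water that comes to 10.8 kcal/mol.

How much of that figure depends on the functional? The test is to hold the structures still and change the energy method alone. On the geometries optimised at B3LYP-D3(BJ)/ma-def2-SVP (with p functions on hydrogen), the saddle point's and those of the minima on both sides, the barrier in electronic energy above the separated molecules in a conductor-like polarizable continuum model of water comes to 9.4 kcal/mol at B3LYP-D3(BJ)/ma-def2-SVP (with p functions on hydrogen), 9.9 kcal/mol at B3LYP-D3(BJ)/def2-TZVP, 8.4 kcal/mol at PBE0-D3(BJ)/def2-TZVP, 12.5 kcal/mol at ωB97X-D/def2-TZVP and 10.8 kcal/mol at ωB97M-V/def2-TZVP.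

What does the continuum itself contribute? The medium of the geometries comes first: the barrier, counted from the separated molecules, rises by 8.4 kcal/mol on the way from the gas phase into a conductor-like polarizable continuum model of water, at B3LYP-D3(BJ)/ma-def2-SVP (with p functions on hydrogen), both on the geometries optimised in a conductor-like polarizable continuum model of water, in electronic energy. For a second medium, the barrier, counted from the separated molecules, rises by 8.3 kcal/mol on the way from the gas phase into a conductor-like polarizable continuum model of acetonitrile, at B3LYP-D3(BJ)/ma-def2-SVP (with p functions on hydrogen), both on the geometries optimised in a conductor-like polarizable continuum model of water, in electronic energy. A third case remains: the barrier, counted from the separated molecules, rises by 7.4 kcal/mol on the way from the gas phase into a conductor-like polarizable continuum model of dichloromethane, at B3LYP-D3(BJ)/ma-def2-SVP (with p functions on hydrogen), both on the geometries optimised in a conductor-like polarizable continuum model of water, in electronic energy.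

Where does the step lead?

The path has a reaction energy between the minima at the two ends of the path, in electronic energy at B3LYP-D3(BJ)/ma-def2-SVP (with p functions on hydrogen) in a conductor-like polarizable continuum model of water that comes to 6.0 kcal/mol. It also has a reaction energy between the minima at the two ends of the path, in electronic energy at ωB97M-V/def2-TZVP//B3LYP-D3(BJ)/ma-def2-SVP (with p functions on hydrogen) in a conductor-like polarizable continuum model of water that comes to 4.2 kcal/mol.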